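`Fc1ccc([C:5]#[CH:4])cc1.C[S:6][OH:8]`

The bonds that have to be made are C4-H8 and C5-S6, and the bond that has to be broken is O8-H8, in the reaction `Fc1ccc([C:5]#[CH:4])cc1.C[S:6][OH:8]>>C[S@:6]([C:5](c1ccc(F)cc1)=[CH2:4])=[O:8]`. As drawn, from left to right, this step is a syn addition of a sulfenic acid to an alkyne over five centres, giving the vinyl sulfoxide. The alkyne is terminal: C4 bears one hydrogen, and C5 bears a benzene ring that carries fluorine para to the alkyne. The two ends of the alkyne differ as drawn: one carbon bears hydrogen, the other the ring. In the sulfenic acid, S6 bears a methyl group and O8, and O8 bears H8, the hydrogen that is transferred. O8-H8 breaks, C5-S6 forms at the carbon that bears the ring, and C4-H8 forms at the terminal carbon. The triple bond C4-C5 of the alkyne is a double bond in the product. New in the product are a methylene end at C4, with the former H8 as its second hydrogen, and a sulfur centre: S6 now bears C5, the methyl group and a double bond to O8, and it is drawn as a stereocentre of one configuration. The geometries come from B3LYP-D3(BJ)/def2-SVP; the barriers, electronic energies in the gas phase, count from the separated molecules. The barrier of this step: 6.4 kcal/mol at B3LYP-D3(BJ)/def2-SVP; 12.6 kcal/mol at ωB97M-V/def2-TZVP; the move, +6.2 kcal/mol. In its class 338 steps are computed alike, median move +6.1 kcal/mol; the middle eight tenths reach from +5.4 kcal/mol to +6.8 kcal/mol: this step lies inside that span. For a next step computed alike expect the barrier at ωB97M-V/def2-TZVP within 0.7 kcal/mol of its barrier at B3LYP-D3(BJ)/def2-SVP plus the class's median: in eight of ten cases or more a counted step stayed within the allowance. Taken as it is, this step's barrier at B3LYP-D3(BJ)/def2-SVP misses the one at ωB97M-V/def2-TZVP by 6.2 kcal/mol; counting the median in, the sum is 12.5 kcal/mol, the distance 0.1 kcal/mol: within the allowance. This step belongs to the 338 steps counted.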